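`CO[C:1]1([CH2:9][CH:2]=O)C[N:7]1N`

Two bonds have to break, C2-C9 and N7-C1, and one new bond, N7-C2, forms; between them, C1-C9 rises to a double bond. The whole step is `CO[C:1]1([CH2:9][CH:2]=O)C[N:7]1N>>CO[C:1](C[N:7](N)[CH:2]=O)=[CH2:9]`.

What does the reactant `CO[C:1]1([CH2:9][CH:2]=O)C[N:7]1N` offer for this? C1 and N7 are members of a three-membered ring. C1 also carries a methoxy group and the methylene C9, and C9 holds the aldehyde carbon C2. N7 bears an amino group.

Where does each atom end up? In the product `CO[C:1](C[N:7](N)[CH:2]=O)=[CH2:9]` the small ring is open. The formyl group now stands on N7, and C9 is the terminal methylene of an alkene whose other carbon, C1, keeps its methoxy group.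

Which atoms take part at the saddle point? They are N7, C2, C9 and C1, and there the reacting atoms form a ring of four atoms. The formyl carbon passes from C9 to N7 while N7 lets go of C1.

On what footing do the energies stand? The saddle point and the minima on both sides of it were optimised at B3LYP-D3(BJ)/def2-SVP, and every other level is a single point on those geometries. As a convention, what follows is electronic energy at B3LYP-D3(BJ)/def2-SVP in the gas phase wherever nothing else is named, with each barrier counted from the minimum at the reactant end of the path.

How high is the barrier, and what does each of the other levels make of it? According to the calculation, on the geometries optimised at B3LYP-D3(BJ)/def2-SVP, the saddle point's and those of the minima on both sides, the barrier in electronic energy above the minimum at the reactant end of the path in the gas phase comes to 41.0 kcal/mol at B3LYP-D3(BJ)/def2-SVP, 42.0 kcal/mol at B3LYP/def2-SVP, 47.5 kcal/mol at M06-2X/def2-TZVP and 45.4 kcal/mol at ωB97M-V/def2-TZVP.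

What do the levels give for the reaction energy? The geometry's own level yields a reaction energy of -25.3 kcal/mol in electronic energy between the minima at the two ends of the path at B3LYP-D3(BJ)/def2-SVP in the gas phase. With the dispersion term left away there is a reaction energy of -25.2 kcal/mol in electronic energy between the minima at the two ends of the path at B3LYP/def2-SVP//B3LYP-D3(BJ)/def2-SVP in the gas phase. Next comes a reaction energy of -21.5 kcal/mol in electronic energy between the minima at the two ends of the path at M06-2X/def2-TZVP//B3LYP-D3(BJ)/def2-SVP in the gas phase. The remaining level has a reaction energy of -21.6 kcal/mol in electronic energy between the minima at the two ends of the path at ωB97M-V/def2-TZVP//B3LYP-D3(BJ)/def2-SVP in the gas phase.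

How does the barrier move against the geometry's own level? For this saddle point, going from B3LYP-D3(BJ)/def2-SVP to M06-2X/def2-TZVP//B3LYP-D3(BJ)/def2-SVP, in electronic energy in the gas phase, raises the barrier, counted from the minimum at the reactant end of the path, by 6.5 kcal/mol. Likewise, going from B3LYP-D3(BJ)/def2-SVP to ωB97M-V/def2-TZVP//B3LYP-D3(BJ)/def2-SVP, in electronic energy in the gas phase, raises the barrier, counted from the minimum at the reactant end of the path, by 4.4 kcal/mol.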